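Picture what the forecaster had on the desk: two drawn molecules, the list of bonds that change, and the question. What was missing? Every energy, every length, every bond order. You start from the same place. Here are the two molecules: partner A is `[CH:3]#[N+:7][NH-:2]`, which bears N2, C3 and N7, and partner B is `[CH2:4]=[CH:1]OC(C)C`, which bears C1 and C4. In the product `CC(C)O[C@H:1]1[CH:3]=[N:7][NH:2][CH2:4]1` they are joined in a ring of five atoms as drawn. C3-C1 forms and N2-C4 forms, and the isopropoxy group stays on C1.

How did the forecaster get from there to a barrier? The forecaster reasoned that the alkoxy group polarises the alkene. It thought that the natural pairing would join C3 to C4, the opposite of the pairing asked about. The forecaster concluded that the helping charge transfer would be weakened, so that the barrier should be pushed up. The forecaster argued that an unsubstituted dipole should still react readily, and that ring formation should release much energy.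

And the geometry? The forecaster judged that neither pairing of ends would be strongly helped, so that the two new bonds should grow evenly. A carbon-carbon contact was expected to be the longer one at equal bond order, and the forecaster thought that the alkoxy group on C1 would add to that. C3-C1 was therefore expected to be the longer of the two contacts. The forecaster reasoned that a large energy release and a real barrier would balance, so that the saddle point should be central.

Now to the calculation, and you begin with the geometry. At the saddle point the reacting atoms form a ring of five atoms. On the carbon-carbon side the optimised structure has a C3-C1 distance of 2.25 Å at the transition state. The forecast of 2.28 Å for C3-C1 came out 0.03 Å too long, which counts as a hit. What about the nitrogen end? There you find an N2-C4 distance of 2.38 Å. For this contact, the forecast of 2.15 Å for N2-C4 came out 0.23 Å too short. The forecast that C3-C1 would be the longer of the two contacts does not hold: it is the shorter.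

How high is the climb? A convention is needed before any energy: the level is ωB97M-V/def2-TZVP//B3LYP-D3(BJ)/def2-SVP in the gas phase and the energies are given in electronic energy, unless something else is named; a barrier is counted from the separated molecules. With the geometry kept, several functionals can be asked, and keeping the structures of the saddle point and of the minima on both sides as B3LYP-D3(BJ)/def2-SVP gave them, the barrier in electronic energy above the separated molecules in the gas phase is 9.4 kcal/mol at B3LYP-D3(BJ)/def2-SVP, 11.8 kcal/mol at M06-2X/6-311+G(d,p), 14.1 kcal/mol at M06-2X/def2-TZVP, 12.5 kcal/mol at ωB97X-D/6-311+G(d,p) and 12.8 kcal/mol at ωB97M-V/def2-TZVP. On the height: the blind forecast of 13.0 kcal/mol for the barrier in electronic energy above the separated molecules at ωB97M-V/def2-TZVP//B3LYP-D3(BJ)/def2-SVP in the gas phase came out 0.2 kcal/mol too high, which counts as a hit.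

One question is left: how far have the bonds come at the saddle point? Note what the words mean here: the charges are IAO charges and the bond orders are of Wiberg's kind, in the IAO basis, at B3LYP-D3(BJ)/def2-SVP. For the carbon-carbon bond, C3-C1 has covered 29% of the way to its product bond order at the transition state, and for the other, N2-C4 has covered 26% of the way to its product bond order. As for where the saddle point lies on the path, the blind forecast that the transition state would be central does not hold: the saddle point is early.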